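How close can a forecast made from the bare structures come to the transition state of this reaction?

Begin with what the forecaster could see, and what not. It saw the structures and the bonds that change, and it saw no number of the calculation. The step as drawn is `CC(=O)N[c:8]1o[cH:7][cH:6][cH:3]1.COC(=O)OC[CH:1]=[O:9]>>COC(=O)OC[C@@H:1]1[C@@:8]2(NC(C)=O)O[C@H:7]([CH:6]=[CH:3]2)[O:9]1`.

As drawn, from left to right, this step is a hetero-Diels-Alder reaction of a diene with a heterodienophile.

Partner A is `CC(=O)N[c:8]1[cH:3][cH:6][cH:7]o1`, which bears C3, C6, C7 and C8, and partner B is `COC(=O)OC[CH:1]=[O:9]`, which bears C1 and O9. In partner A the five-membered ring holds an oxygen flanked by C8 and C7, and C8 carries the amide nitrogen. In partner B, C1 and O9 are the aldehyde carbon and its oxygen, and the methylene group on C1 carries the carbonate group. Two bonds form: C8-C1 and C7-O9. In the same step C3-C6 rises to a double bond, while C8-C3, C6-C7 and C1-O9 each drop to a single bond. The ring oxygen ends up as a bridge between C8 and C7.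

Now follow the forecaster from there. The forecaster reasoned that the amide nitrogen would feed electron density into the ring. It expected C1 to be the electrophilic site of the aldehyde. It thought that the carbonate oxygen would pull further density from C1. The forecaster reasoned that the carbon-carbon bond should be well advanced at the transition state. It expected the carbon-oxygen bond to stay noticeably longer because it mistook the carbonyl oxygen for the less nucleophilic end, when the oxygen is in fact the more nucleophilic end of a carbonyl group. The forecaster judged that the ring would give up stabilization and that a carbonyl would be a poor partner. It reasoned that these costs should show in the barrier despite the help from the amide nitrogen. The forecaster concluded that the transition state would sit centrally between reactants and product.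

Now turn to the calculation, and take the climb to the saddle point. Unless the sentence names something else, read every energy as enthalpy at ωB97M-V/def2-TZVP on geometries from B3LYP-D3(BJ)/def2-SVP in the gas phase and every barrier as measured from the separated molecules. The path computed for this step runs through the endo saddle point. As a starting figure there is an 18.2 kcal/mol barrier at B3LYP-D3(BJ)/def2-SVP in the gas phase, in electronic energy, above the separated molecules. The figure to judge by is a 22.4 kcal/mol barrier at ωB97M-V/def2-TZVP//B3LYP-D3(BJ)/def2-SVP in the gas phase, in enthalpy, above the separated molecules. The blind forecast of 22.0 kcal/mol for the barrier in enthalpy above the separated molecules at ωB97M-V/def2-TZVP//B3LYP-D3(BJ)/def2-SVP in the gas phase came out 0.4 kcal/mol too low, which counts as a hit.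

What does bending the two molecules into that geometry cost? The electronic distortion energy of partner A at B3LYP-D3(BJ)/def2-SVP in the gas phase, 33.2 kcal/mol, is larger than that of partner B, 20.9 kcal/mol. Set against this stands an electronic interaction energy of -35.8 kcal/mol between the two distorted partners at the transition state at B3LYP-D3(BJ)/def2-SVP in the gas phase. For the step as a whole the calculation has a reaction energy of 0.1 kcal/mol at ωB97M-V/def2-TZVP//B3LYP-D3(BJ)/def2-SVP in the gas phase, in enthalpy, between the separate, relaxed molecules of the two sides.

The saddle point itself has a single imaginary frequency of 540i cm-1, and the path runs in one stage.

Next, the two new bonds. The carbon-carbon bond ends with C8-C1 at 1.59 Å at the product end of the path, and on the way there it passes through C8-C1 at 1.91 Å at the transition state. The forecast of 2.05 Å for C8-C1 came out 0.14 Å too long, which counts as a hit. The carbon-oxygen bond ends with C7-O9 at 1.45 Å at the product end of the path, and on its way it passes through C7-O9 at 1.95 Å at the transition state. As to this contact, the forecast of 2.35 Å for C7-O9 came out 0.40 Å too long.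

Lengths are one measure, and electrons are another. By bond order is meant the Wiberg bond order in the IAO basis, by charge the IAO charge, at B3LYP-D3(BJ)/def2-SVP. The ring of partner A shows a bond order of 1.62 for C3-C6 at the transition state, a bond order of 1.16 for C8-C3 and a bond order of 1.23 for C6-C7. The aldehyde group of partner B stands at a bond order of 1.33 for C1-O9.

Which orbital pair lies closer? The gap from the HOMO of partner B to the LUMO of partner A at B3LYP-D3(BJ)/def2-SVP, 7.0 eV, is larger than the gap from the HOMO of partner A to the LUMO of partner B at B3LYP-D3(BJ)/def2-SVP, 5.5 eV. And how much charge crosses between the molecules? Partner A has given up 0.30 e of charge at the transition state, and partner B has taken up 0.30 e of charge at the transition state.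

That leaves the question of how far the step has come. The bond order of C8-C1 at the transition state, 0.54, is larger than that of C7-O9, 0.40. C8-C1 has covered 60% of the way to its product bond order at the transition state, and C7-O9 has covered 45% of the way to its product bond order. The two forming bonds have made 52% of their change in bond order on average, and the calculation has a synchronicity of 0.86 at the transition state. The blind forecast that the transition state would be central holds: the saddle point is central.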